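`CC1(CC#N)CC[C:2](=[O+:5][O-:8])[CH2:6]C1`

The six-membered carbocycle of the starting material carries a carbonyl oxide at C2: C2 is double-bonded to O5, which bears a formal positive charge, and O5 is bonded to O8, which bears a formal negative charge. Next to C2 stands the ring methylene carbon C6, which holds H6. The ring carbon opposite C2 bears a methyl group and a cyanomethyl group. The step as drawn is `CC1(CC#N)CC[C:2](=[O+:5][O-:8])[CH2:6]C1>>C[C@]1(CC#N)CC[C:2]([O:5][OH:8])=[CH:6]C1`. As drawn, from left to right, this step is a 1,4-shift of a hydrogen from the syn alkyl group of a carbonyl oxide to its end oxygen. Reading the two sides against each other, the H6-O8 bond forms and the H6-C6 bond breaks. C6-C2 rises to a double bond, and C2-O5 drops to a single bond. Neither formal charge remains in the product.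

How high does the saddle point of this hydrogen transfer stand? How far does that height depend on the level of theory, and how far on the medium? Where does the path end? Unless something else is named, an energy here is an electronic energy at ωB97M-V/def2-TZVP on geometries from B3LYP-D3(BJ)/def2-SVP in the gas phase and a barrier is counted from the reactant at its lowest located minimum. For this saddle point the calculation finds a barrier that comes to 14.1 kcal/mol above the reactant at its lowest located minimum, in electronic energy at ωB97M-V/def2-TZVP//B3LYP-D3(BJ)/def2-SVP in the gas phase.

The geometries can stay fixed while the level of theory changes. With the saddle point and the minima on both sides kept as optimised at B3LYP-D3(BJ)/def2-SVP, the barrier in electronic energy above the reactant at its lowest located minimum in the gas phase comes to 14.3 kcal/mol at B3LYP-D3(BJ)/def2-SVP, 16.0 kcal/mol at B3LYP-D3(BJ)/def2-TZVP, 15.5 kcal/mol at M06-2X/6-311+G(d,p), 16.0 kcal/mol at ωB97X-D/def2-TZVP and 14.1 kcal/mol at ωB97M-V/def2-TZVP. How far does each of these figures stand from the one at the level of the geometries? Within one functional, set against B3LYP-D3(BJ)/def2-SVP, B3LYP-D3(BJ)/def2-TZVP//B3LYP-D3(BJ)/def2-SVP raises the barrier, counted from the reactant at its lowest located minimum, by 1.7 kcal/mol; both barriers are in electronic energy in the gas phase. Turning to another functional, set against B3LYP-D3(BJ)/def2-SVP, M06-2X/6-311+G(d,p)//B3LYP-D3(BJ)/def2-SVP raises the barrier, counted from the reactant at its lowest located minimum, by 1.2 kcal/mol; both barriers are in electronic energy in the gas phase. With a third functional, set against B3LYP-D3(BJ)/def2-SVP, ωB97X-D/def2-TZVP//B3LYP-D3(BJ)/def2-SVP raises the barrier, counted from the reactant at its lowest located minimum, by 1.7 kcal/mol; both barriers are in electronic energy in the gas phase.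

The remaining variable is the surrounding medium, treated by two continuum models for each of two solvents. For the first solvent, the calculation has this result: the barrier, counted from the reactant at its lowest located minimum, rises by 3.4 kcal/mol on the way from the gas phase into a conductor-like polarizable continuum model of acetonitrile, at B3LYP-D3(BJ)/def2-SVP, in electronic energy. In the second model of that solvent, the barrier, counted from the reactant at its lowest located minimum, rises by 3.0 kcal/mol on the way from the gas phase into the SMD (solvation model based on density) continuum model of acetonitrile, at B3LYP-D3(BJ)/def2-SVP, in electronic energy. For the other solvent, the barrier, counted from the reactant at its lowest located minimum, rises by 1.7 kcal/mol on the way from the gas phase into a conductor-like polarizable continuum model of toluene, at B3LYP-D3(BJ)/def2-SVP, in electronic energy. In its second model, the barrier, counted from the reactant at its lowest located minimum, rises by 1.3 kcal/mol on the way from the gas phase into the SMD (solvation model based on density) continuum model of toluene, at B3LYP-D3(BJ)/def2-SVP, in electronic energy.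

The step ends with a reaction energy that comes to -20.2 kcal/mol between the minima at the two ends of the path, in electronic energy at B3LYP-D3(BJ)/def2-SVP in the gas phase. The same minima show a reaction energy that comes to -22.7 kcal/mol between the minima at the two ends of the path, in electronic energy at ωB97M-V/def2-TZVP//B3LYP-D3(BJ)/def2-SVP in the gas phase.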